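`N[C:4](=O)[O:2]O.C[CH:3]=[CH2:5]`

Both reactions use the same alkene, `C=CC`, and the same carbamoyl carbon, C4, which carries an amino group and a carbonyl oxygen. C4 is bonded to O2, and O2 carries the one group that varies. In `N[C:4](=O)[O:2]O` that group is a hydroxy group; in `N[O:2][C:4](N)=O` it is an amino group. The change therefore sits directly on an atom that gives up one bond and takes on another.

The bond changes can be read off the drawn reaction, `N[C:4](=O)[O:2]O.C[CH:3]=[CH2:5]>>C[C@@H:3]([C:4](N)=O)[CH2:5][O:2]O`. C4-O2 breaks. C3-C4 forms at the methyl-bearing alkene carbon, and C5-O2 forms at the methylene end. C3-C5 drops to a single bond. The four reacting atoms form a ring of four atoms at the transition state in either member.

What would a chemist say from the structures alone? The forecaster pictured O2 as an electrophilic oxygen attacked by C5. It reasoned that a second oxygen on O2 would pull density away from it, and that this would weaken its bond to C4. A nitrogen on O2 should pull less, and the forecaster thought its lone pair could donate back toward O2. The forecaster assumed that the carbamoyl end would respond alike in both members. It expected the hydroxy member to have the lower barrier, by a clear margin.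

On the convention for the energies: what follows is electronic energy at B3LYP-D3/TZVP in the gas phase wherever nothing else is named, with each barrier counted from the separate reactants, each as the data set optimised it on its own. The energies are the RGD1 data set's own, at B3LYP-D3/TZVP; the set assigned each saddle point to its reaction with a trained classifier and reports no path followed from any of them at a DFT level; bond orders and charges are ours, at B3LYP-D3(BJ)/def2-SVP on the data set's geometries. On which member comes in below the other: the blind forecast that the hydroxy member would have the lower barrier holds: the barrier in electronic energy at B3LYP-D3/TZVP in the gas phase (above the separate reactants, each as the data set optimised it on its own) for the hydroxy member, 53.1 kcal/mol, is lower than that for the amino member, 54.9 kcal/mol. As for the size of the gap, the blind forecast of 4.0 kcal/mol for the gap by which the hydroxy member would lie below the other, both barriers taken in electronic energy at B3LYP-D3/TZVP in the gas phase (above the separate reactants, each as the data set optimised it on its own), came out 2.2 kcal/mol too large. Stated directly from one member to the other, the barrier in electronic energy at B3LYP-D3/TZVP in the gas phase (above the separate reactants, each as the data set optimised it on its own) of the hydroxy member lies 1.8 kcal/mol below that of the amino member.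

Now the two transition states, side by side. A word on terms: by bond order is meant the Wiberg bond order in the IAO basis, by charge the IAO charge, at B3LYP-D3(BJ)/def2-SVP on the data set's geometries. The varied group stands on O2. The bonds to ask about are C4-O2 and C5-O2. The optimised saddle point has lengths of 1.99 Å for C3-C4 and 1.90 Å for C5-O2 and 1.68 Å for C4-O2 at the transition state of the hydroxy member. Its counterpart has lengths of 2.01 Å for C3-C4 and 1.97 Å for C5-O2 and 1.70 Å for C4-O2 at the transition state of the amino member. Within the hydroxy member, C4-O2 and C5-O2 are about equally far along at the transition state of the hydroxy member. On where the saddle points lie between the two sides, the transition state is central in both members.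

A good deal is shared: the two members are about the same in the C3-C4 distance, the C4-O2 distance, the charge on C4, the charge on C5 and the charge on C3, all at the transition state. The atom that carries the varied group stands apart, and the calculation finds that the charge on O2 at the transition state of the amino member, -0.34 e, is more negative than that at the transition state of the hydroxy member, -0.24 e. The product sides differ too: the reaction energy in electronic energy at B3LYP-D3/TZVP in the gas phase (between the molecules of the two sides, each as the data set optimised it on its own) for the hydroxy member, -14.0 kcal/mol, is lower than that for the amino member, -9.5 kcal/mol.

That leaves the new carbon-oxygen bond, where C5-O2 at the transition state of the amino member, 1.97 Å, is longer than that bond at the transition state of the hydroxy member, 1.90 Å. How does this distance go with the barrier in the pair? In this pair the lower barrier in electronic energy at B3LYP-D3/TZVP in the gas phase goes with the shorter C5-O2 distance at the transition state.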